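I start with the drawing: `CC(C)[C:9]#[N+:3][O-:2].CS[C:5]#[C:7]C>>CS[c:5]1[o:2][n:3][c:9](C(C)C)[c:7]1C`. C9 carries an isopropyl group and is triply bonded to N3. N3 bears the formal plus charge. O2 sits on N3 and bears the formal minus charge. Across the other molecule, C5 and C7 are the two ends of a triple bond. C5 carries a methylthio group. C7 carries a methyl group. Two new bonds must form: C9-C7 and O2-C5. The product holds a five-membered ring. That much I can commit to from the structures alone.

The step drawn here, read from left to right, is a 1,3-dipolar cycloaddition of a nitrile oxide to an alkyne.

Now I ask how hard this should be. The forecaster reasoned that the methylthio group should feed lone-pair density into the pi system and toward C7. It reasoned that C7 should be the nucleophilic end and C9 the electrophilic end. The forecaster expected that match to lower the barrier somewhat. It thought the methyl group and the isopropyl group should push the barrier back up. The forecaster judged that the barrier should land a little above the simplest cases for the two alkyl groups. It also judged that the sulfur should bring it a little below them.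

The forecaster reasoned that a carbon-carbon pi bond and one of the dipole's pi bonds would be traded for two sigma bonds inside an isoxazole ring. It expected a strongly exothermic step from that trade. It thought the substituents should change this only modestly.

Before any number, I fix the terms. The setting, unless another is named: electronic energy, ωB97M-V/def2-TZVP//B3LYP-D3(BJ)/def2-SVP, the gas phase, with a barrier measured from the separated molecules.

Now the climb itself. The calculation arrives at a barrier that comes to 17.3 kcal/mol in electronic energy above the separated molecules at ωB97M-V/def2-TZVP//B3LYP-D3(BJ)/def2-SVP in the gas phase. The blind forecast of 12.5 kcal/mol for the barrier in electronic energy above the separated molecules at ωB97M-V/def2-TZVP//B3LYP-D3(BJ)/def2-SVP in the gas phase lies 4.8 kcal/mol under the calculated value.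

I keep the same saddle point and change the kind of energy. Zero-point energy comes in next, with a barrier that comes to 18.0 kcal/mol in electronic energy with zero-point energy above the separated molecules at ωB97M-V/def2-TZVP//B3LYP-D3(BJ)/def2-SVP in the gas phase. Enthalpy brings a barrier that comes to 17.6 kcal/mol in enthalpy above the separated molecules at ωB97M-V/def2-TZVP//B3LYP-D3(BJ)/def2-SVP in the gas phase. Harmonic free energy gives a barrier that comes to 31.2 kcal/mol in free energy (harmonic, 1 atm) above the separated molecules at ωB97M-V/def2-TZVP//B3LYP-D3(BJ)/def2-SVP in the gas phase.

The low modes are my next stop. The treatment after Grimme places each vibration's entropy between that of a harmonic oscillator and that of a free rotor, closer to the rotor the softer the vibration, while zero-point energy and enthalpy stay harmonic. With it I write down a barrier that comes to 31.5 kcal/mol in free energy (low modes after Grimme, 1 atm) above the separated molecules at ωB97M-V/def2-TZVP//B3LYP-D3(BJ)/def2-SVP in the gas phase.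

Then I switch the standard state. The Grimme treatment reaches a barrier that comes to 29.7 kcal/mol in free energy (low modes after Grimme, 1 M) above the separated molecules at ωB97M-V/def2-TZVP//B3LYP-D3(BJ)/def2-SVP in the gas phase.

Next I hold the geometries still and swap the method. Keeping the structures of the saddle point and of the minima on both sides as B3LYP-D3(BJ)/def2-SVP gave them, the barrier in electronic energy above the separated molecules in the gas phase is 11.6 kcal/mol at B3LYP-D3(BJ)/def2-SVP, 17.8 kcal/mol at M06-2X/6-311+G(d,p), 17.4 kcal/mol at ωB97X-D/6-311+G(d,p), 19.2 kcal/mol at ωB97X-D/def2-TZVP and 17.3 kcal/mol at ωB97M-V/def2-TZVP.

Last comes the surrounding continuum. Going from the gas phase to the SMD (solvation model based on density) continuum model of acetonitrile at B3LYP-D3(BJ)/def2-SVP, in electronic energy, raises the barrier, counted from the separated molecules, by 2.5 kcal/mol, and going from the gas phase to the SMD (solvation model based on density) continuum model of toluene at B3LYP-D3(BJ)/def2-SVP, in electronic energy, raises the barrier, counted from the separated molecules, by 2.3 kcal/mol.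

Where does the step lead? The path ends with a -75.1 kcal/mol reaction energy in electronic energy between the minima at the two ends of the path at ωB97M-V/def2-TZVP//B3LYP-D3(BJ)/def2-SVP in the gas phase. The step also carries a -81.4 kcal/mol reaction energy in electronic energy between the separate, relaxed molecules of the two sides at ωB97M-V/def2-TZVP//B3LYP-D3(BJ)/def2-SVP in the gas phase. The blind forecast of -63.0 kcal/mol for the reaction energy in electronic energy between the separate, relaxed molecules of the two sides at ωB97M-V/def2-TZVP//B3LYP-D3(BJ)/def2-SVP in the gas phase lies 18.4 kcal/mol over the calculated value.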